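`C[C:7]#[N+:6][CH2-:3].COc1cccc([C:1]#[C:2]C)c1`

Two bonds have to be made, C7-C2 and C3-C1, and nothing has to break outright on the way from left to right in `C[C:7]#[N+:6][CH2-:3].COc1cccc([C:1]#[C:2]C)c1>>COc1cccc([C:1]2=[C:2](C)[C:7](C)=[N:6][CH2:3]2)c1`. On the left, C3 is the methylene end of the nitrile ylide, with a formal negative charge, and N6 carries the formal positive charge. C7 bears a methyl group. On the alkyne, C1 bears the methoxyphenyl ring and C2 bears a methyl group. C2-C1 drops to a double bond, and so does C7-N6. The product `COc1cccc(C2=C(C)C(C)=NC2)c1` carries a five-membered ring with one nitrogen in it.

As drawn, from left to right, this step is a 1,3-dipolar cycloaddition of a nitrile ylide to an alkyne.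

What I want from a calculation is a barrier, and that word needs care. How high is the saddle point, in which kind of energy, and counted from where? Energies are given in electronic energy at ωB97M-V/def2-TZVP//B3LYP-D3(BJ)/def2-SVP in the gas phase, unless something else is named, and a barrier is counted from the separated molecules. The plain starting value is a barrier of 9.6 kcal/mol in electronic energy above the separated molecules at ωB97M-V/def2-TZVP//B3LYP-D3(BJ)/def2-SVP in the gas phase.

Now I walk through the kinds of energy and keep the separated molecules as the zero. With zero-point energy, the saddle point carries a barrier of 10.3 kcal/mol in electronic energy with zero-point energy above the separated molecules at ωB97M-V/def2-TZVP//B3LYP-D3(BJ)/def2-SVP in the gas phase. As an enthalpy, the climb comes out as a barrier of 10.0 kcal/mol in enthalpy above the separated molecules at ωB97M-V/def2-TZVP//B3LYP-D3(BJ)/def2-SVP in the gas phase. The next quantity is the activation measure that a chemist ties to the rate of a step: the height of the saddle point with heat and thermal motion taken in. Treated harmonically, the saddle point carries a barrier of 22.4 kcal/mol in free energy (harmonic, 1 atm) above the separated molecules at ωB97M-V/def2-TZVP//B3LYP-D3(BJ)/def2-SVP in the gas phase. With the low modes after Grimme, it carries a barrier of 23.3 kcal/mol in free energy (low modes after Grimme, 1 atm) above the separated molecules at ωB97M-V/def2-TZVP//B3LYP-D3(BJ)/def2-SVP in the gas phase. The standard state is the last setting to change. The harmonic treatment then gives a barrier of 20.5 kcal/mol in free energy (harmonic, 1 M) above the separated molecules at ωB97M-V/def2-TZVP//B3LYP-D3(BJ)/def2-SVP in the gas phase. Grimme's treatment of the low modes then gives a barrier of 21.4 kcal/mol in free energy (low modes after Grimme, 1 M) above the separated molecules at ωB97M-V/def2-TZVP//B3LYP-D3(BJ)/def2-SVP in the gas phase.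

Now the zero itself. The two molecules have to meet, and the minimum at the reactant end of this path is the complex they form. Counted from that complex, the saddle point carries a barrier of 14.4 kcal/mol in electronic energy above the complex of the two partners at ωB97M-V/def2-TZVP//B3LYP-D3(BJ)/def2-SVP in the gas phase. The harmonic free energy from the same zero comes to a barrier of 16.2 kcal/mol in free energy (harmonic, 1 atm) above the complex of the two partners at ωB97M-V/def2-TZVP//B3LYP-D3(BJ)/def2-SVP in the gas phase. With the low modes after Grimme, that count comes to a barrier of 15.5 kcal/mol in free energy (low modes after Grimme, 1 atm) above the complex of the two partners at ωB97M-V/def2-TZVP//B3LYP-D3(BJ)/def2-SVP in the gas phase.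

The gap between these two zeros has a reading of its own. Counted from the complex of the two partners the barrier in electronic energy at B3LYP-D3(BJ)/def2-SVP in the gas phase is 6.0 kcal/mol higher than counted from the separated molecules. The depth of the complex is no sharp number here: in a double-zeta basis close partners borrow each other's basis functions, and that lowers both the complex and the transition state by a few kcal/mol against the separated molecules.

The step shows a reaction energy in electronic energy between the minima at the two ends of the path at B3LYP-D3(BJ)/def2-SVP in the gas phase that comes to -84.9 kcal/mol. Its path ends with a reaction energy in electronic energy between the minima at the two ends of the path at ωB97M-V/def2-TZVP//B3LYP-D3(BJ)/def2-SVP in the gas phase that comes to -90.4 kcal/mol.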